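`COC[C:3]1=[CH:2][C@H:9](c2ccccc2)[S:8](=O)(=O)[CH2:5]1`

With C9-S8 and C5-S8 to be broken in `COC[C:3]1=[CH:2][C@H:9](c2ccccc2)[S:8](=O)(=O)[CH2:5]1>>COC[C:3](/[CH:2]=[CH:9]/c1ccccc1)=[CH2:5].O=[S:8]=O`, which bonds have to be made?

As drawn, from left to right, this step is a cheletropic loss of sulfur dioxide from a 3-sulfolene to a diene.

No two atoms that are unbonded on the left are bonded on the right. The new bonds are double bonds between atoms that are already neighbours: C9-C2 rises to a double bond and C3-C5 rises to a double bond, while C2-C3 drops to a single bond, all in the same step.

What is the molecule on the left? The reactant `COCC1=C[C@H](c2ccccc2)S(=O)(=O)C1` is a five-membered ring of four carbon atoms and one sulfur atom, and it carries a methoxymethyl side chain and a phenyl group.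

What becomes of the sulfur? S8 bears two oxygen atoms in the reactant. Once free of both carbon atoms, it stands with those two oxygen atoms alone as sulfur dioxide, `O=S=O`.

What sits at the carbon atoms that lose their bonds to sulfur? C9 bears the phenyl group and one hydrogen, and on the left it is a stereocentre with its configuration drawn. On the right that stereocentre is gone: C9 is a doubly bonded carbon, and the C9-C2 double bond is drawn E. C5 is a ring methylene on the left.

What stands on the right beside the sulfur dioxide? The open-chain diene `[CH2:5]=[C:3](/[CH:2]=[CH:9]/c1ccccc1)COC`, with C5 as its methylene end and the methoxymethyl group on C3.

Throughout this class one molecule becomes two; the geometries, the harmonic frequencies and the energies all come from one level, B3LYP-D3(BJ)/def2-SVP in the gas phase; each reaction energy is the difference between the separate, relaxed molecules of the two sides: what the product side has, less what the reactant side has.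

In electronic energy the reaction energy is 7.2 kcal/mol, with zero-point energy 3.9 kcal/mol: this step's correction comes to -3.3 kcal/mol.

The correction is a change in zero-point energy, the energy that every vibration keeps even at absolute zero: two molecules made from one have fewer vibrations together than the one had.

Over all 8,144 computed steps in which one molecule becomes two, whatever their class, none larger than 24 non-hydrogen atoms, the median correction is -3.8 kcal/mol, four in five from -5.0 kcal/mol to -2.4 kcal/mol; for a step whose class is not counted, that gives: electronic reaction energy less 3.8 kcal/mol, margin 1.4 kcal/mol.

In this class by itself 493 steps are counted: a median correction of -3.5 kcal/mol, with four in five from -3.8 kcal/mol to -3.2 kcal/mol; this step lies inside that range.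

The finer rule puts the reaction energy with zero-point energy of a further step of the class at its electronic reaction energy less 3.5 kcal/mol, margin 0.3 kcal/mol, that range's farthest reach from its median; it is the correction's spread that the margin measures: how accurate the reaction energy is at this level is another matter.

This step by the coarser rule: 3.4 kcal/mol, against 3.9 kcal/mol from the calculation, a gap of 0.5 kcal/mol, inside that rule's margin of 1.4 kcal/mol.

The class's rule on this step: 7.2 kcal/mol less 3.5 kcal/mol gives 3.7 kcal/mol, 0.2 kcal/mol from the computed 3.9 kcal/mol, inside the class's margin of 0.3 kcal/mol; on this step the class's rule is the closer of the two. On the same geometries the more reliable ωB97M-V/def2-TZVP gives this step an electronic reaction energy of +16.2 kcal/mol.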